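The bonds that have to be made and broken in `CC[C@]1(C(=O)OC)C[C@@H:5]2[N:7]=[N:6][C@@:9]1(C)[N:1]=[N:3]2>>CC[C@]1(C(=O)OC)C[CH:5]=[N:7][N:6]=[C:9]1C.[N:3]#[N:1]` all lie among six atoms. Two bonds break, C9-N1 and N3-C5, and no pair of atoms unconnected in the reactant ends up bonded. Everything else is a change of order along links already drawn: C9-N6 rises to a double bond, C5-N7 rises to a double bond, N7-N6 drops to a single bond and N1-N3 rises to a triple bond.

The reactant, `CC[C@]1(C(=O)OC)C[C@H:5]2[N:3]=[N:1][C@:9]1(C)[N:6]=[N:7]2`, is a bicycle with C5 and C9 as bridgeheads. Three bridges of two atoms each join them: N7 and N6, linked by a double bond; N3 and N1, linked by a double bond; and a pair of carbons. Of those carbons, the methylene stands on C5 and the quaternary one, which bears an ethyl group and a methyl ester, stands on C9. C9 also carries a methyl group and C5 a hydrogen. Any two bridges make up a six-membered ring, and the ring that survives here is the one of C5, N7, N6, C9 and the two carbons. The third bridge, N1 and N3, leaves as dinitrogen, `N#N`, and the six-membered ring `CC[C@]1(C(=O)OC)C[CH:5]=[N:7][N:6]=[C:9]1C` remains, with double bonds at C5-N7 and C9-N6 on either side of the single bond N7-N6.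

The electron pairs can be traced with curved arrows: the pair of N3-C5 goes into N1-N3, the pair of C9-N1 goes into C9-N6, and the pi pair of N7-N6 goes into C5-N7. These arrows are bookkeeping of the drawn structures and carry no claim about timing. The ethyl group, the ester, the methyl group and the hydrogen on C5 keep their places, and none of their bonds is among those that change. How high is the barrier to this change?

Energies are electronic, at B3LYP-D3(BJ)/def2-SVP; the barrier is counted from the minimum at the reactant end of the path; each number in a solvent rests on single points at the gas-phase geometries and is set against the gas phase; 0.5 kcal/mol or less counts as about the same. For this step the calculation finds a barrier of 8.7 kcal/mol in the gas phase. With the conductor-like model, acetonitrile leaves the barrier unchanged to the tenth of a kcal/mol; toluene leaves it unchanged to the tenth of a kcal/mol: both count as about the same as in the gas phase. With SMD, acetonitrile raises the barrier by 0.4 kcal/mol; toluene raises it by 0.2 kcal/mol: both count as about the same as in the gas phase. For each solvent the two continuum models, the conductor-like one and SMD, give barriers within 0.5 kcal/mol of each other. The charges are IAO charges. The labelled atoms are the bridgehead carbons C5 and C9 and the four bridge nitrogens N1, N3, N6 and N7, and the bonds that change at them are C9-N1, N3-C5, C9-N6, N1-N3, C5-N7 and N7-N6. At the transition state the labelled atoms bear about as much charge, signs aside, as at the reactant end of the path. Of every 100 steps computed alike whose labelled atoms bear about as much charge, signs aside, at the transition state, acetonitrile in the conductor-like model lowers the barrier in 47, leaves it about the same in 35 and raises it in 18: this step is one of the 35 with about the same barrier; in SMD acetonitrile leaves this step's barrier about the same.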